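The question: for the step `[N-:7]=[N+:6]=[O:2].COC[C:1]1=[CH:5]CCCC1>>COC[C@@:1]12CCCC[C@@H:5]1[O:2][N:6]=[N:7]2`, how high is the barrier, how long are the forming bonds at the transition state, and how far along the path does that transition state stand?

The forecaster judged the triatomic molecule on the left a very reluctant reagent. The step drawn here, read from left to right, is a 1,3-dipolar cycloaddition of nitrous oxide to an alkene. Partner A is `[N-:7]=[N+:6]=[O:2]`, which bears O2, N6 and N7, and partner B is `COC[C:1]1=[CH:5]CCCC1`, which bears C1 and C5.

Start with what the drawing shows. In partner A the atoms are joined in the order N7, N6, O2, with a negative formal charge on N7 and a positive one on N6. In partner B the double bond lies between C1 and C5 inside a six-membered carbon ring. C1 carries the methoxymethyl group and C5 carries one hydrogen. Two bonds form, O2-C5 and N7-C1. C5-C1 drops to a single bond, and O2-N6 drops to a single bond. The product `COC[C@@:1]12CCCC[C@@H:5]1[O:2][N:6]=[N:7]2` holds a five-membered ring of O2, N6, N7, C1 and C5, fused at C1 and C5 to the six-membered carbon ring.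

Now the forecast in detail. The forecaster reasoned that partner A would be extremely stable and weakly polarizable. It thought that the frontier orbitals of partner A would be low in energy and poorly matched to the alkene. It expected the alkyl substitution to raise the occupied orbital of the alkene and help a little. The forecaster expected weak induction at most from the ether oxygen. The forecaster inferred a figure for the barrier above the complex from this poor match.

For the lengths, the forecaster pictured N7 as the softer and more electrophilic end of partner A. It reasoned that O2 would be the harder and more negatively charged end. It expected the substituted C1 to stabilise developing positive character. The forecaster concluded that O2-C5 would be noticeably longer than N7-C1 at the transition state.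

For the position on the path, the forecaster reasoned that a strongly exothermic step held back by a reluctant partner would give a transition state neither clearly early nor late. It pictured the double bond as partly pyramidalized and partner A as bent. The forecaster concluded that the position would be central.

Turning to the calculation, the level is ωB97M-V/def2-TZVP//B3LYP-D3(BJ)/def2-SVP in the gas phase, the energies are given in electronic energy and a barrier is counted from the complex of the two partners, unless something else is named. The path runs in one stage.

Take the carbon-nitrogen contact at the saddle point, where the optimised structure has N7-C1 measuring 1.99 Å at the transition state. The forecast of 2.05 Å for N7-C1 turned out 0.06 Å too long, which counts as a hit. The finished ring has N7-C1 measuring 1.49 Å at the product end of the path.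

The carbon-oxygen contact at the saddle point comes out with O2-C5 measuring 2.10 Å at the transition state. The forecast of 2.35 Å for O2-C5 turned out 0.25 Å too long. The finished ring has O2-C5 measuring 1.44 Å at the product end of the path.

Next, how far have the bonds come? The charges are IAO charges and the bond orders are of Wiberg's kind, in the IAO basis, at B3LYP-D3(BJ)/def2-SVP. The bond order of N7-C1 at the transition state, 0.44, is larger than that of O2-C5, 0.33. Inside the two partners the same structure has a C5-C1 bond order of 1.41 at the transition state, an O2-N6 bond order of 1.38 and an N7-N6 bond order of 2.06. N7-C1 has covered 47% of the way to its product bond order, and O2-C5 has covered 36% of the way to its product bond order. The two forming bonds have made 41% of their change in bond order on average. The blind forecast that the transition state would be central holds: the saddle point is central.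

That leaves the energies. The overall balance of the step is a reaction energy of -7.2 kcal/mol between the minima at the two ends of the path, in electronic energy at ωB97M-V/def2-TZVP//B3LYP-D3(BJ)/def2-SVP in the gas phase. What does it cost to bring the two molecules into the geometry of the saddle point? The electronic distortion energy of partner A at B3LYP-D3(BJ)/def2-SVP in the gas phase, 37.1 kcal/mol, is larger than that of partner B, 11.1 kcal/mol. Between the two stands an electronic interaction energy of -23.9 kcal/mol between the two distorted partners at the transition state at B3LYP-D3(BJ)/def2-SVP in the gas phase. The 37.1 kcal/mol of electronic energy to distort partner A, the 11.1 kcal/mol of electronic energy to distort partner B and the electronic interaction energy of -23.9 kcal/mol between them add up to the barrier of 24.3 kcal/mol in electronic energy above the separated molecules at B3LYP-D3(BJ)/def2-SVP in the gas phase.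

The figure that answers the opening question is a 33.0 kcal/mol barrier above the complex of the two partners, in electronic energy at ωB97M-V/def2-TZVP//B3LYP-D3(BJ)/def2-SVP in the gas phase. The blind forecast of 33.0 kcal/mol for the barrier in electronic energy above the complex of the two partners at ωB97M-V/def2-TZVP//B3LYP-D3(BJ)/def2-SVP in the gas phase turned out exactly right, which counts as a hit.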